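`CCC(=O)[C:8]1=[CH:3][CH2:4][S:1](=O)(=O)[CH2:2][CH:9]=[CH:7]1`

What exactly changes in this ring when it gives up sulfur dioxide?

Start with the reacting atoms as drawn: sulfur S1 carries two oxygens and is flanked in the ring by two methylene carbons, C4 and C2, in `CCC(=O)[C:8]1=[CH:3][CH2:4][S:1](=O)(=O)[CH2:2][CH:9]=[CH:7]1>>CCC(=O)/[C:8]([CH:3]=[CH2:4])=[CH:7]/[CH:9]=[CH2:2].O=[S:1]=O`. The step drawn here, read from left to right, is a cheletropic loss of sulfur dioxide from a 2,7-dihydrothiepine 1,1-dioxide to a hexa-1,3,5-triene whose middle double bond is cis along the chain.

Walk outward from the sulfur. C4 is joined to C3, and C3 carries one hydrogen and a double bond to C8. C2 is joined to C9, and C9 carries one hydrogen and a double bond to C7, which also carries one hydrogen. A single bond between C8 and C7 completes the seven-membered ring. C8 bears the propanoyl group, a ketone attached through its carbonyl carbon, and this group stands two bonds from C4 and three bonds from C2.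

Two bonds break in the same step: C4-S1 and C2-S1. S1 departs with both its oxygens as free sulfur dioxide. C4-C3 rises to a double bond, C9-C2 rises to a double bond, and C8-C7 rises to a double bond. C3-C8 drops to a single bond, and C7-C9 drops to a single bond. C4 and C2 are now the methylene ends of an open six-carbon chain, and neither bears sulfur.

B3LYP-D3(BJ)/def2-SVP for energies, geometries and harmonic frequencies alike, an ideal gas at 298.15 K and 1 atm; in this class one molecule passes through the saddle point, and barriers count from the reactant at its lowest located minimum. From electronic to Gibbs free energy a barrier adds three changes: zero-point energy, thermal enthalpy, and entropy times minus the temperature. This step's barrier goes from 20.7 kcal/mol in electronic energy to 16.1 kcal/mol in free energy: by -4.6 kcal/mol. -4.0 kcal/mol is the median correction over 109 of the class's steps, and -4.7 kcal/mol to -3.1 kcal/mol holds four in five of them; the step told here lies inside that range. For a further step of the class: its electronic barrier less 4.0 kcal/mol, margin 0.9 kcal/mol: enough in at least four of five counted steps. Here: 16.7 kcal/mol with the median correction, 16.1 kcal/mol by the calculation: 0.6 kcal/mol apart, inside the margin. B3LYP-D3(BJ)/def2-SVP puts this step's electronic barrier too low: on the same geometries ωB97M-V/def2-TZVP gives 38.0 kcal/mol.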